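The forecaster had the drawn structures and the list of bonds that change, and it had nothing from the calculation: no energy, no length, no bond order. The step as drawn is `FC(F)(F)C(F)(F)[c:2]1[cH:9][cH:4][cH:7][c:6]([O:11][CH2:1][CH:8]=[CH2:5])[cH:12]1>>FC(F)(F)C(F)(F)[C:2]1=[CH:9][CH:4]=[CH:7][C:6](=[O:11])[C@@H:12]1[CH2:5][CH:8]=[CH2:1]`. As drawn, from left to right, this step is a Claisen-type [3,3]-sigmatropic rearrangement of an allyl vinyl or allyl aryl ether, sulfide or amine.

Start with what is joined to what, as you would with any drawing on the bench. In the reactant, O11 links the ring carbon C6 to the allyl chain, whose atoms run C1, C8, C5, with C5 as the free methylene end. C12 is the ring carbon between C6 and C2, and C2 carries the pentafluoroethyl group. The drawing has C12-C5 forming and O11-C1 breaking. C6-O11 rises to a double bond, so C6 ends up as a carbonyl carbon. In the allyl chain, C1-C8 rises to a double bond and C8-C5 drops to a single bond. The ring ends with C12 bearing its hydrogen and the allyl chain, now attached through C5.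

The forecaster began its case for the barrier at the pentafluoroethyl group. The forecaster reasoned that this group would stand in the way of C5 on its approach to C12. It reasoned that the same group would pull electron density out of the ring and make the ring a slightly poorer partner for the allyl end. The forecaster expected both effects to raise the barrier. It expected the loss of aromatic character in the forming dienone to add to that barrier.

For the geometry, the forecaster reasoned that a stabilised aryloxy fragment would weaken O11-C1 and that C12-C5 would form late. It expected the pentafluoroethyl group to keep C12-C5 on the long side. The forecaster judged that bond breaking and bond making would have come about equally far. It concluded that the transition state would be central.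

Now to the optimised structure. The calculation locates a transition state with a single imaginary frequency of 366i cm-1, and the path has a single stage. At this transition state the six atoms of the ring in which the bonds form and break lie roughly as in the chair form of cyclohexane.

Take the breaking bond next. On that side the path starts from O11-C1 at 1.42 Å at the reactant end of the path. The optimised structure then has O11-C1 at 2.15 Å at the transition state. The forecast of 1.95 Å for O11-C1 came out 0.20 Å too short.

Over on the forming side, the path closes with C12-C5 at 1.57 Å at the product end of the path. The saddle structure itself carries C12-C5 at 2.20 Å at the transition state. The forecast of 2.30 Å for C12-C5 came out 0.10 Å too long, which counts as a hit.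

Now the climb, which is what a chemist planning this step wants to see. Unless something else is named, an energy here is a free energy (low modes after Grimme, 1 M) at B3LYP-D3(BJ)/def2-TZVP on geometries from B3LYP-D3(BJ)/def2-SVP in the gas phase, and a barrier is counted from the reactant at its lowest located minimum. The step faces a barrier in free energy (low modes after Grimme, 1 M) above the reactant at its lowest located minimum at B3LYP-D3(BJ)/def2-TZVP//B3LYP-D3(BJ)/def2-SVP in the gas phase that comes to 31.4 kcal/mol. The blind forecast of 33.0 kcal/mol for the barrier in free energy (low modes after Grimme, 1 M) above the reactant at its lowest located minimum at B3LYP-D3(BJ)/def2-TZVP//B3LYP-D3(BJ)/def2-SVP in the gas phase came out 1.6 kcal/mol too high, which counts as a hit. As for where the step ends up, the calculation has a reaction energy in free energy (low modes after Grimme, 1 M) between the separate, relaxed molecules of the two sides at B3LYP-D3(BJ)/def2-TZVP//B3LYP-D3(BJ)/def2-SVP in the gas phase that comes to 11.8 kcal/mol.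

Back to the structure, this time bond by bond. Bond orders are Wiberg bond orders in the IAO basis and charges are IAO charges, at B3LYP-D3(BJ)/def2-SVP. The two bonds that the drawing marks as changing stand with an O11-C1 bond order of 0.28 at the transition state and a C12-C5 bond order of 0.37. Around the oxygen, the carbonyl-to-be has a C6-O11 bond order of 1.46. The allyl chain shows a C1-C8 bond order of 1.52 and a C8-C5 bond order of 1.42. On either side of C12 the ring has a C12-C6 bond order of 1.17 and a C2-C12 bond order of 1.23. Going on round the ring, the calculation has a C6-C7 bond order of 1.18 and a C7-C4 bond order of 1.60. The remaining stretch of the ring has a C4-C9 bond order of 1.28 and a C9-C2 bond order of 1.54.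

The charges on the atoms of the ether link are worth a look as well. For the ether oxygen the calculation has O11 with a charge of -0.33 e at the reactant end of the path and O11 with a charge of -0.44 e at the transition state. The allyl carbon bonded to it shows C1 with a charge of -0.04 e at the reactant end of the path and C1 with a charge of -0.15 e at the transition state. At the free end of the allyl chain there is C5 with a charge of -0.28 e at the reactant end of the path and C5 with a charge of -0.20 e at the transition state.

How far have the two bonds come by the top of the climb? O11-C1 has made 71% of its change in bond order, and C12-C5 has made 40% of its change in bond order. By this measure bond breaking is ahead of bond making, contrary to the forecast that the two would have come about equally far. The two forming and breaking bonds have made 55% of their change in bond order on average. Along the path C12-C5 lags behind O11-C1. In the motion across the top, of the stretching of the two forming and breaking bonds in the imaginary mode, C12-C5 makes up 51%.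

That leaves the position of the transition state along the path. The blind forecast that the transition state would be central holds: this is a central transition state.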